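Task: trace the step `C[N+:9](=[CH2:5])[CH2-:8].CO[C:7](C)=[CH2:1]>>CO[C@@:7]1(C)[CH2:8][N:9](C)[CH2:5][CH2:1]1` from the reactant end of its path to the product end, and state where its transition state lies and how high its barrier is.

Begin with the groups on the reacting atoms. In `[CH2:5]=[N+:9]([CH2-:8])C` the central atom N9 bears a methyl group and a formal positive charge. Its neighbour C5 is a methylene end, joined to N9 by a double bond as drawn. Its other neighbour C8 is also a methylene end, joined to N9 by a single bond and bearing the formal negative charge. In `[CH2:1]=[C:7](C)OC` the atom C7 bears a methoxy group and a methyl group, and a double bond joins C7 to C1, the methylene end of that molecule.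

The product `CO[C@:7]1(C)[CH2:1][CH2:5][N:9](C)[CH2:8]1` is a five-membered ring with one nitrogen atom and four carbon atoms, and it carries no formal charge. Going round it from N9, the atoms run C8, C7, C1, C5 and back to N9. N9 keeps its methyl group, and C7 keeps its methoxy and methyl groups and is a stereocentre in the drawing. Reading the two sides against each other, two bonds form, C5-C1 and C8-C7. C5-N9 drops to a single bond, and C1-C7 drops to a single bond. The step drawn here, read from left to right, is a 1,3-dipolar cycloaddition of an azomethine ylide to an alkene. The transition state is exo, and its reacting atoms form a ring of five atoms. Endo and exo go by the alkene's methyl group here, and not by its ether group.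

Unless something else is named, an energy here is an electronic energy at B3LYP-D3(BJ)/def2-SVP in the gas phase, and a barrier is counted from the complex of the two partners. Bond orders are Wiberg bond orders in the IAO basis.

Now follow the path, watching the pairs C5 and C1, and C8 and C7, the atoms that the two new bonds join. 1% into the stretch of the path in which the bonds change, the electronic energy at B3LYP-D3(BJ)/def2-SVP in the gas phase stands at 2.4 kcal/mol above the complex of the two partners; C5-C1 is 2.91 Å long (bond order 0.05), C8-C7 is 2.97 Å long (0.05).

Where does the transition state lie? The transition state lies at 39% of the stretch of the path in which the bonds change. How far have the two forming bonds come there? At the transition state the two forming bonds stand, on average, at 26% of their change in bond order; under 40% counts as early and over 60% as late, so it is early; the per cent of the stretch measures something else, the place on the way. Along the path the bonds change in one stage.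

How high is the barrier? The calculation gives a 6.2 kcal/mol barrier at B3LYP-D3(BJ)/def2-SVP in the gas phase, in electronic energy, above the complex of the two partners. Beside it stands an 8.0 kcal/mol barrier at ωB97M-V/def2-TZVP//B3LYP-D3(BJ)/def2-SVP in the gas phase, in electronic energy, above the complex of the two partners.

C5-C1 and C8-C7 are the bonds to read at that point. 39% into the stretch of the path in which the bonds change, the electronic energy at B3LYP-D3(BJ)/def2-SVP in the gas phase stands at 6.2 kcal/mol above the complex of the two partners; C5-C1 is 2.43 Å long (bond order 0.27), C8-C7 is 2.52 Å long (0.24).

From the point at 39% of that stretch the energy has 62.3 kcal/mol yet to fall to the minimum at the product end of the path. The calculation puts the step at a reaction energy of -56.1 kcal/mol at B3LYP-D3(BJ)/def2-SVP in the gas phase, in electronic energy, between the minima at the two ends of the path.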